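`CO[C:3]1=[C:9](C)[CH2:8][S:4](=O)(=O)[CH2:6]1>>CO[C:3]([C:9](C)=[CH2:8])=[CH2:6].O=[S:4]=O`

`COc1ccc([C:3]2=[C:9](C)[CH2:8][S:4](=O)(=O)[CH2:6]2)cc1>>COc1ccc([C:3]([C:9](C)=[CH2:8])=[CH2:6])cc1.O=[S:4]=O`

Each of the two reactions drawn here, read from left to right, is a cheletropic loss of sulfur dioxide from a 3-sulfolene to a diene.

What stays the same in both reactions is the ring and the set of bonds that change in it. Each reactant is a five-membered cyclic sulfone with one carbon-carbon double bond in the ring. Sulfur S4 carries two oxygens and is bonded to the methylene carbons C6 and C8. C8 is bonded to C9, which bears a methyl group; C9 is double-bonded to C3; and C3 is bonded to C6, which completes the ring. The bonds C8-S4 and C6-S4 break, and the ring opens as S4 departs with its two oxygens. C8-C9 rises to a double bond, C3-C6 rises to a double bond, and C9-C3 drops to a single bond. The products are sulfur dioxide and an open-chain diene with methylene ends at C6 and C8 and the methyl group still on C9.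

The one group that is changed sits on C3. In the methoxy member it is a methoxy group, bonded to C3 through oxygen. In the 4-methoxyphenyl member it is a benzene ring, bonded to C3 through a ring carbon, with a methoxy group on the ring carbon opposite. C3 stays bonded to the same three atoms: C6, C9 and the group. Its neighbour C6 is an atom that loses a bond. The group stays on C3 in the diene.

No structure is optimised anew for either level: the geometries are those of B3LYP-D3(BJ)/def2-SVP; the kind of energy and the medium stay the same throughout: electronic energy, in the gas phase; no lower barrier is named where the two lie within 1.0 kcal/mol; both members' barriers are counted from the reactant at its lowest located minimum.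

The barriers at B3LYP-D3(BJ)/def2-SVP are 17.9 kcal/mol for the methoxy member and 20.7 kcal/mol for the 4-methoxyphenyl member; the gap is 2.8 kcal/mol, and the lower barrier is the methoxy member's.

At ωB97M-V/def2-TZVP the barrier is 31.4 kcal/mol for the methoxy member and 35.4 kcal/mol for the 4-methoxyphenyl member; the methoxy member's is the lower by 4.0 kcal/mol.

With the change of level the methoxy member's barrier moves by +13.5 kcal/mol and the 4-methoxyphenyl member's by +14.7 kcal/mol; with its sign, as the 4-methoxyphenyl member's barrier less the methoxy member's, the gap reads +2.8 kcal/mol and then +4.0 kcal/mol: a move of 1.2 kcal/mol.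

Over 397 counted pairs, made of 293 reactions of this class, by size, the median move is 13.9 kcal/mol for a barrier and 0.6 kcal/mol for a gap, and eight gaps of ten move by 1.1 kcal/mol or less; where the gap is called at B3LYP-D3(BJ)/def2-SVP, in 225 pairs, the order holds at ωB97M-V/def2-TZVP in 188, turns in none and is too close to call in 37; this pair is among those counted.

If a further pair of this class is in question, the gap at B3LYP-D3(BJ)/def2-SVP stands for the gap at ωB97M-V/def2-TZVP, give or take 1.1 kcal/mol in eight cases of ten; against a gap's 0.6 kcal/mol, a barrier's own median move is 13.9 kcal/mol: twice as much or more; these numbers are on the change of level alone, not on how true either level is.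

The gap of this pair moves by 1.2 kcal/mol, which lies beyond the 1.1 kcal/mol of eight in ten; the pair's order holds: the methoxy member has the lower barrier at B3LYP-D3(BJ)/def2-SVP and at ωB97M-V/def2-TZVP.

How often such an estimate holds was counted on some computed cases of the class; for further cases it may hold less often.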